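In `[H]/N=[C:1](\C)[CH2:9]/[CH:2]=[NH+:3]\[CH2-:6]>>[H]/N=[C:1](\C)[CH2:6][NH:3][CH:2]=[CH2:9]`, C6-C1 forms and C1-C9 breaks. The steps of one class all share one pattern of changing bonds between the same elements; in this step a carbon-carbon bond forms, a carbon-carbon bond breaks, a carbon-carbon single bond becomes a double bond and a carbon-nitrogen double bond becomes a single bond; the members are steps that start from one molecule, taken from a public data set and computed anew. Membership goes by the changing bonds and by which of them share an atom, not by what else the molecule bears; the largest member has 9 non-hydrogen atoms.

What is the reactant? It is an open chain, neutral overall, that bears two formal charges. At one end stands C1, an imine carbon: it is double-bonded to a nitrogen bearing one hydrogen, and it carries a methyl group and the methylene carbon C9. C9 is bonded to C2, a carbon with one hydrogen, and C2 is double-bonded to N3. N3 bears one hydrogen and the formal positive charge. Its remaining neighbour is C6, a methylene end with the formal negative charge.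

How do the reacting atoms lie along this chain? The atoms C1, C9, C2, N3 and C6 form one unbroken stretch, and C6-C1 joins its two ends.

What is new in the product? C2-C9 rises to a double bond. The product `[H]/N=[C:1](\C)[CH2:6][NH:3][CH:2]=[CH2:9]` carries no formal charges: C1 now bears C6 in the place of C9, C6 is a methylene between C1 and N3, N3 is singly bonded to C2 and C6, and C9 is the terminal methylene of a vinyl group on N3.

Electronic energies in the gas phase, barriers from the minimum at the reactant end of the path; both levels on geometries from B3LYP-D3(BJ)/def2-SVP.

-0.7 kcal/mol: by so much this step's barrier moves from M06-2X/def2-TZVP, 24.3 kcal/mol, to ωB97M-V/def2-TZVP, 23.6 kcal/mol. Over 38 steps of the class, computed alike, that change has a median of -1.1 kcal/mol; its middle eight tenths run from -2.1 kcal/mol to -0.3 kcal/mol: this step lies inside that span. For a next step of this class computed alike, add the class's median to its barrier at M06-2X/def2-TZVP and allow 1.0 kcal/mol either way for the barrier at ωB97M-V/def2-TZVP: the sum lay that near in eight of ten or more of the steps counted. If nothing is added, this step's barrier at M06-2X/def2-TZVP is 0.7 kcal/mol off the one at ωB97M-V/def2-TZVP; once the median is added the distance is 0.4 kcal/mol (the sum: 23.2 kcal/mol): within the allowance. The 38 steps counted include this step.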